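Look at the drawing of `COC[C@@H:5]1[C:3](=O)[C:6](OC)=[C:8]1OC` with me. You have a four-membered ring that holds a carbonyl group. Which groups sit on the ring carbons? C3 carries the carbonyl oxygen. C6 and C8 share the ring double bond, and each carries a methoxy group. C5 carries a hydrogen and a methoxymethyl group, and it is the one ring carbon with a hydrogen on it.

What has to happen to this molecule? The C3-C5 bond breaks and the ring opens. C3-C6 rises to a double bond, C8-C5 rises to a double bond, and C6-C8 drops to a single bond. You end with a ketene running from C6 through C3 to the oxygen, and with an alkene between C5 and C8. Here is the change written out for one of the two paths: `COC[C@@H:5]1[C:3](=O)[C:6](OC)=[C:8]1OC>>COC/[CH:5]=[C:8](/OC)[C:6](OC)=[C:3]=O`.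

Where, then, is the fork? Both paths change the same bonds, and they part in the geometry of the new alkene. On the E-alkene path you reach `COC/[CH:5]=[C:8](/OC)[C:6](=[C:3]=O)OC`, with the methoxymethyl group trans to the methoxy group on C8 and cis to C6. On the Z-alkene path you reach `COC/[CH:5]=[C:8](\OC)[C:6](=[C:3]=O)OC`, with the methoxymethyl group cis to that methoxy group and trans to C6.

What would one expect from the structures alone? The forecaster reasoned that the sense of rotation at C5 would fix the alkene geometry. It reasoned that the E-alkene path would need the methoxymethyl group to rotate inward toward the breaking bond and the developing ketene. It reasoned that the Z-alkene path would be the outward rotation. The forecaster argued that inward rotation should push the group's filled carbon-carbon bond and its bulk into the region of the breaking bond, and that this should destabilise the transition state. The forecaster expected that the Z-alkene path would have the lower barrier.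

The level is ωB97M-V/def2-TZVP//B3LYP-D3(BJ)/def2-SVP in the gas phase and the energies are given in electronic energy, unless something else is named; a barrier is counted from the reactant at its lowest located minimum. On the two barriers, the blind forecast that the Z-alkene path would have the lower barrier does not hold: the barrier in electronic energy above the reactant at its lowest located minimum at ωB97M-V/def2-TZVP//B3LYP-D3(BJ)/def2-SVP in the gas phase on the E-alkene path, 31.9 kcal/mol, and that on the Z-alkene path, 31.7 kcal/mol, are about the same.

Set side by side, the barrier in electronic energy above the reactant at its lowest located minimum at ωB97M-V/def2-TZVP//B3LYP-D3(BJ)/def2-SVP in the gas phase of the Z-alkene path and that of the E-alkene path lie 0.2 kcal/mol apart, which counts as about the same. Can you name one path from these two barriers? The Z-alkene path and the E-alkene path lie too close to name a winner.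

Now turn to the saddle points themselves, and fix two terms as you do: by bond order is meant the Wiberg bond order in the IAO basis, by charge the IAO charge, at B3LYP-D3(BJ)/def2-SVP. How far has each path come when it reaches its transition state? The transition state is late in both paths. And what of the two carbons at the ends of the breaking bond? The two paths are about the same in the charge on C3 and the charge on C5, all at the transition state.

Next, take the products. Each path ends at its own alkene, and the reaction energy in electronic energy between the separate, relaxed molecules of the two sides at ωB97M-V/def2-TZVP//B3LYP-D3(BJ)/def2-SVP in the gas phase on the E-alkene path, 17.0 kcal/mol, and that on the Z-alkene path, 17.6 kcal/mol, are about the same.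

Finally, go back to the barriers once more, and you find that the barrier in electronic energy above the reactant at its lowest located minimum at B3LYP-D3(BJ)/def2-SVP in the gas phase on the E-alkene path, 28.8 kcal/mol, and that on the Z-alkene path, 27.8 kcal/mol, are about the same.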